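`C[c:1]1nc[cH:7][n:4][n:3]1.COC[C:8]#[CH:2]`

The bonds to make and break, C1-C8, C7-C2, C1-N3 and N4-C7, can be read straight off `C[c:1]1nc[cH:7][n:4][n:3]1.COC[C:8]#[CH:2]>>COC[c:8]1[c:1](C)nc[cH:7][cH:2]1.[N:4]#[N:3]`. As drawn, from left to right, this step is a Diels-Alder reaction of a triazine or pyridazine with an alkyne in which dinitrogen leaves in the same kinetic step. From the saddle point the path followed at this level leads down to the aromatic ring and dinitrogen and passes the bicyclic adduct's geometry without stopping at a minimum.

Two molecules stand on the left. The triazine `C[c:1]1nc[cH:7][n:4][n:3]1` is a six-membered ring with three nitrogen atoms, of which N3 and N4 are neighbours. C1 carries a methyl group and sits between N3 and the third ring nitrogen. C7 carries a hydrogen and is bonded to N4. The alkyne `[CH:2]#[C:8]COC` has its triple bond between C8 and C2, with the methoxymethyl group on C8 and a hydrogen on C2.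

Two molecules stand on the right as well. The pyridine `COC[c:8]1[cH:2][cH:7]cn[c:1]1C` is a six-membered ring with one nitrogen atom, and its ring runs C1, C8, C2, C7, an unlabelled carbon, then the nitrogen. C1-C8 is a new bond between the carbon with the methyl group and the carbon with the methoxymethyl group. C7-C2 is a new bond between the two carbons that carry hydrogen. The C8-C2 triple bond has become an aromatic ring bond, C1-N3 and N4-C7 are gone, and N3 and N4 leave as dinitrogen, `N#N`, joined by a triple bond.

The geometries come from B3LYP-D3(BJ)/def2-SVP and stay the same at both levels; reaction energies are differences between the separate, relaxed molecules of the two sides; the energies are electronic, in the gas phase. This step's reaction energy is -99.1 kcal/mol at B3LYP-D3(BJ)/def2-SVP and -97.3 kcal/mol at B3LYP-D3(BJ)/def2-TZVP; the shift is +1.8 kcal/mol. Over 156 counted steps of this class, the shift has its median at +1.0 kcal/mol; 0.0 kcal/mol to +1.7 kcal/mol holds eight of ten; this step, one of those counted, lies over that span. As to a further step of the class, add 1.0 kcal/mol to its reaction energy at B3LYP-D3(BJ)/def2-SVP to estimate the one at B3LYP-D3(BJ)/def2-TZVP; the margin is 1.0 kcal/mol, as far as that span reaches from the median; what the margin covers is the shift's spread among the counted steps, not the error of either level. This step by the rule: -99.1 kcal/mol plus 1.0 kcal/mol comes to -98.1 kcal/mol; the value computed at B3LYP-D3(BJ)/def2-TZVP is -97.3 kcal/mol; the difference, 0.8 kcal/mol, is inside the margin; since the margin is the span's longer side, a step beyond the end nearer the median can still lie inside it.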